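Student: How high is the barrier when `[CH2:8]=[N+:3]=[N-:9]` adds to `CC(=O)O[C:7]1=[CH:1]CCC1`, and how does the number depend on the level named beside it?

Tutor: Begin with the bonds. C8-C7 forms and N9-C1 forms, and these two new bonds join the two molecules into one. C8 is the methylene carbon of `[CH2:8]=[N+:3]=[N-:9]`, and N9 is the nitrogen at the other end, the one drawn with the negative formal charge; N3 stands between them and carries the positive one. In `CC(=O)O[C:7]1=[CH:1]CCC1`, C7 and C1 are the two carbons of the ring double bond, and C7 is the one that bears the acetoxy oxygen. C8-N3 drops to a single bond, and C7-C1 drops to a single bond as well. In the product `CC(=O)O[C@@:7]12CCC[C@@H:1]1[N:9]=[N:3][CH2:8]2` the double bond between the two nitrogen atoms remains, and the new ring shares C7 and C1 with the carbocycle. At the saddle point the reacting atoms C8, N3, N9, C1 and C7 form a ring of five atoms.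

Now the energies, and a convention has to come in front of them: unless something else is named, an energy here is an electronic energy at B3LYP-D3(BJ)/def2-SVP in the gas phase, and a barrier is counted from the separated molecules. The saddle point and the minima on both sides were optimised at that level, and every other level is a single point on those structures. What does the geometry's own level say for the climb and for the reaction energy? The calculation finds a 13.0 kcal/mol barrier in electronic energy above the separated molecules at B3LYP-D3(BJ)/def2-SVP in the gas phase. For the whole step it gives a -36.2 kcal/mol reaction energy in electronic energy between the separate, relaxed molecules of the two sides at B3LYP-D3(BJ)/def2-SVP in the gas phase.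

How does the barrier look at the next level? There the result is a 19.2 kcal/mol barrier in electronic energy above the separated molecules at B3LYP/6-31G(d)//B3LYP-D3(BJ)/def2-SVP in the gas phase. Set against the geometry's own level, going from B3LYP-D3(BJ)/def2-SVP to B3LYP/6-31G(d)//B3LYP-D3(BJ)/def2-SVP, in electronic energy in the gas phase, raises the barrier, counted from the separated molecules, by 6.2 kcal/mol. The step as a whole comes out with a -33.2 kcal/mol reaction energy in electronic energy between the separate, relaxed molecules of the two sides at B3LYP/6-31G(d)//B3LYP-D3(BJ)/def2-SVP in the gas phase.

What comes next, with the triple-zeta basis set? The single points yield a 15.5 kcal/mol barrier in electronic energy above the separated molecules at B3LYP-D3(BJ)/def2-TZVP//B3LYP-D3(BJ)/def2-SVP in the gas phase. Here going from B3LYP-D3(BJ)/def2-SVP to B3LYP-D3(BJ)/def2-TZVP//B3LYP-D3(BJ)/def2-SVP, in electronic energy in the gas phase, raises the barrier, counted from the separated molecules, by 2.5 kcal/mol. Beside it stands a -32.7 kcal/mol reaction energy in electronic energy between the separate, relaxed molecules of the two sides at B3LYP-D3(BJ)/def2-TZVP//B3LYP-D3(BJ)/def2-SVP in the gas phase.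

And the remaining level? It returns an 18.9 kcal/mol barrier in electronic energy above the separated molecules at ωB97X-D/def2-TZVP//B3LYP-D3(BJ)/def2-SVP in the gas phase, along with a -39.8 kcal/mol reaction energy in electronic energy between the separate, relaxed molecules of the two sides at ωB97X-D/def2-TZVP//B3LYP-D3(BJ)/def2-SVP in the gas phase. As for the shift, going from B3LYP-D3(BJ)/def2-SVP to ωB97X-D/def2-TZVP//B3LYP-D3(BJ)/def2-SVP, in electronic energy in the gas phase, raises the barrier, counted from the separated molecules, by 5.9 kcal/mol.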